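What barrier does the step `CC(=O)[CH:4]=[N+:1]=[N-:9].COC[CH:2]=[CH2:5]>>COC[C@H:2]1[C@H:4](C(C)=O)[N:1]=[N:9][CH2:5]1` have in two kinds of calculation, and where does it stand among the steps of its class?

In `CC(=O)[CH:4]=[N+:1]=[N-:9]`, C4 carries one hydrogen and an acetyl group, whose carbonyl carbon is bonded directly to C4. C4 is double-bonded to N1, which bears the formal positive charge, and N1 is double-bonded to the end nitrogen N9, which bears the formal negative charge. In `[CH2:5]=[CH:2]COC`, C2 carries one hydrogen and a methoxymethyl group, and C5 is the unsubstituted methylene end of the double bond. As drawn, from left to right, this step is a 1,3-dipolar cycloaddition of a diazo compound to an alkene.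

The chain C4, N1, N9 has C4 and N9 as its ends, and these join the two carbons of the double bond: C4 joins C2, the substituted carbon, and N9 joins C5, the methylene end. Two bonds form in this way, C4-C2 and N9-C5. C4-N1 drops to a single bond, and C2-C5 drops to a single bond. N1-N9 is drawn as a double bond on both sides of the arrow, and the formal charges on N1 and N9 are gone in the product. The product `COC[C@@H:2]1[CH2:5][N:9]=[N:1][C@H:4]1C(C)=O` is a five-membered ring that holds the adjacent nitrogens N1 and N9; C4 now bears the acetyl group and C2 the methoxymethyl group, each beside one hydrogen, on neighbouring ring carbons that are both stereocentres as drawn.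

On geometries from B3LYP-D3(BJ)/def2-SVP throughout: electronic energies in the gas phase, with barriers from the separated molecules. This step's barrier is 19.3 kcal/mol at M06-2X/def2-TZVP and 17.7 kcal/mol at ωB97M-V/def2-TZVP: it moves by -1.6 kcal/mol. The 633 steps of its class computed alike show -1.5 kcal/mol in the median for that change, eight of ten between -2.0 kcal/mol and -0.9 kcal/mol: this step lies inside that span. Add the class's median to a barrier at M06-2X/def2-TZVP: in eight of ten or more of these steps the sum lay within 0.6 kcal/mol of the barrier at ωB97M-V/def2-TZVP; on a next step of the class allow for as much. For this step too the sum came within the allowance: 17.8 kcal/mol, 0.1 kcal/mol from its barrier at ωB97M-V/def2-TZVP.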